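The bonds to make and break are read off the reaction as drawn, `COC[N+:3]([B-:5](F)(F)[CH2:6][CH:7]=[CH2:4])=[CH2:9]>>COC[N:3]([B:5](F)F)[CH2:9][CH2:4][CH:7]=[CH2:6]`: C4-C9 forms and C6-B5 breaks. As drawn, from left to right, this step is a transfer of the allyl group from boron to the imine carbon within the adduct of an allylborane with an imine, over a ring of six, giving an aminoborane. The reactant `[CH2:4]=[CH:7][CH2:6][B-:5](F)(F)[N+:3](=[CH2:9])COC` is a single molecule with a formal positive charge on N3 and a formal negative charge on B5, and these two atoms are bonded to each other. N3 also carries a methoxymethyl group and a double bond to the methylene carbon C9. B5 also carries two fluorines and the allyl group, attached through its methylene carbon C6. C7 is the methine carbon of that group, and C4 is its terminal methylene carbon, joined to C7 by a double bond. C4 and C9 are the two ends of the chain C4, C7, C6, B5, N3, C9. In the same step, N3-C9 drops to a single bond, C4-C7 drops to a single bond and C7-C6 rises to a double bond. In the product `[CH2:6]=[CH:7][CH2:4][CH2:9][N:3](COC)[B:5](F)F`, the new C4-C9 bond joins two methylene carbons, C9 bonded to N3 and C4 bonded to C7, B5 bears the two fluorines and N3, and neither N3 nor B5 has a formal charge. Gas phase, electronic energies, barriers from the reactant at its lowest located minimum; the geometries come from B3LYP-D3(BJ)/def2-SVP. The barrier of this step: 4.5 kcal/mol at B3LYP-D3(BJ)/def2-SVP; 7.5 kcal/mol at ωB97M-V/def2-TZVP; the move, +3.0 kcal/mol. The median move among 192 steps of its class computed alike is +3.8 kcal/mol; the middle eight tenths reach from +2.8 kcal/mol to +4.7 kcal/mol: this step lies inside that span. Take the barrier at B3LYP-D3(BJ)/def2-SVP of a next step computed alike and add the median of its class; the barrier at ωB97M-V/def2-TZVP should lie within 1.0 kcal/mol of that: eight of ten or more of the steps counted came within the allowance. Taken as it is, this step's barrier at B3LYP-D3(BJ)/def2-SVP misses the one at ωB97M-V/def2-TZVP by 3.0 kcal/mol; after the median is added the sum, 8.3 kcal/mol, stands 0.8 kcal/mol away, within the allowance. This step belongs to the 192 steps counted.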